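Bonds to make and break, labels as in `Cc1ccc([C:6]2=[CH:2][CH2:4][S:3](=O)(=O)[C@@H:1]2C)cc1>>Cc1ccc(/[C:6]([CH:2]=[CH2:4])=[CH:1]\C)cc1.O=[S:3]=O`: C4-S3 and C1-S3 break, C4-C2 rises to a double bond, C6-C1 rises to a double bond, and C2-C6 drops to a single bond. As drawn, from left to right, this step is a cheletropic loss of sulfur dioxide from a 3-sulfolene to a diene.

Reactant `Cc1ccc([C:6]2=[CH:2][CH2:4][S:3](=O)(=O)[C@@H:1]2C)cc1`: a five-membered ring of S3, C1, C6, C2 and C4. The two carbon-sulfur bonds of that ring are the two that break, and they are the only bonds S3 has to carbon. S3 carries two oxygens, each drawn with a double bond, and both stay on it. C1 is the stereocentre of the ring: it bears one hydrogen and a methyl group, and it is bonded to S3 and C6. C6 bears the aryl group, a para-methylphenyl ring, and holds the one carbon-carbon double bond of the five-membered ring, to C2. C2 bears one hydrogen. C4 is a methylene, bonded to C2 and S3. The two carbons on sulfur differ as drawn: C1 carries a methyl group, C4 carries hydrogens alone. The aryl ring and the two methyl groups take no part in the bond changes.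

The organic product `[CH2:4]=[CH:2]/[C:6](=[CH:1]/C)c1ccc(C)cc1` is an open chain: C4-C2 and C6-C1 are its two double bonds, and C2-C6 is the single bond between them. C4 is now a terminal methylene, and as drawn the methyl group on C1 and the aryl group on C6 stand cis across C6-C1. S3 leaves with its two oxygens as sulfur dioxide, `O=S=O`, bonded to no carbon.

The geometries come from B3LYP-D3(BJ)/def2-SVP; the barriers, electronic energies in the gas phase, count from the reactant at its lowest located minimum. The barrier of this step: 31.3 kcal/mol at M06-2X/def2-TZVP; 33.0 kcal/mol at ωB97M-V/def2-TZVP; the move, +1.7 kcal/mol. Of its class 477 steps are computed alike: for them that move has a median of +2.1 kcal/mol, and eight of ten lie between +1.7 kcal/mol and +2.7 kcal/mol: this step lies at the lower edge of that span. The barrier at M06-2X/def2-TZVP with the class's median added came within 0.6 kcal/mol of the barrier at ωB97M-V/def2-TZVP in eight of ten or more of these steps: allow for as much on a next step of the class. Tried on this step: 33.4 kcal/mol expected, 33.0 kcal/mol found at ωB97M-V/def2-TZVP: off by 0.4 kcal/mol, inside the allowance.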